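Read off the drawing, `Nc1nc(O)c2c(n1)O[CH2:9][C:2](CCc1ccccc1)=[N:1]2.O=C1c2ccccc2C(=O)[N:6]1[O:3]>>Nc1nc(O)c2c(n1)O[CH:9][C:2](CCc1ccccc1)=[N:1]2.O=C1c2ccccc2C(=O)[N:6]1[OH:3]`, C9 is a ring methylene, bonded to a ring oxygen and to C2. C2 carries the phenylethyl chain and is double-bonded to N1, and N1 is joined to the fused ring that bears the amino and hydroxy groups. In the phthalimide oxyl, O3 is bonded to N6, and N6 stands between the two carbonyl groups.

Which bonds must break and form? C9-H9 breaks and H9-O3 forms, so H9 passes from C9 to O3.

The drawing shows a hydrogen atom transfer to the phthalimide N-oxyl radical.

How long are these two bonds at the saddle point? The saddle point shows 1.28 Å for H9-O3 and 1.29 Å for C9-H9. For comparison, the reactant has C9-H9 at 1.10 Å at the path's start, and the product has H9-O3 at 0.97 Å at the path's product end.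

Do the neighbours of C9 and O3 respond too? Next to C9, the reactant has a C9-C2 distance of 1.51 Å at the reactant end of the path and C2-N1 at 1.27 Å in the path's first minimum. The transition state has C9-C2 measuring 1.47 Å at the saddle point and C2-N1 at 1.29 Å at the saddle point. The product has a C9-C2 length of 1.36 Å at the product end of the path and C2-N1 at 1.35 Å in the path's last minimum. On the oxyl side, the computation shows N6-O3 at 1.25 Å at the path's start, N6-O3 at 1.32 Å at the saddle point and N6-O3 at 1.37 Å at the path's end.

How high does the barrier lie? For this question, gas-phase electronic energy is meant, measured from the complex of the two partners. A neural network potential named OrbMol v2 gave both geometries and energies. The potential imitates ωB97M-V with def2-TZVPD. Electronic energies were corrected by a small network trained on like steps at the potential's target DFT level. The calculation puts the step at an activation barrier of 18.7 kcal/mol. The start is one located arrangement of the partners, in one conformer, which need not be the lowest.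

And where does the step finish? It closes with a -6.7 kcal/mol reaction energy between the minima at either end, with the products still together as one complex. Zero-point energy is missing from the electronic energies, while a hydrogen moves in this step.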